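`C/[N+:6]([O-:1])=[CH:2]/C1CC1.COCC[C:5]#[CH:3]`

What happens to the barrier of this ring-forming step when the ethyl group on C2 is swapped for a cyclopropyl group?

Start with the cyclopropyl case, drawn with its labels: `C/[N+:6]([O-:1])=[CH:2]/C1CC1.COCC[C:5]#[CH:3]>>COCC[C:5]1=[CH:3][O:1][N:6](C)[C@@H:2]1C1CC1`. The ethyl case starts from `CC/[CH:2]=[N+:6](/C)[O-:1]` and takes the same alkyne, `COCC[C:5]#[CH:3]`.

Reading the drawing: O1 sits on N6, N6 is double-bonded to C2, and the alkyne carbons are C3, the terminal one, and C5, the one carrying the methoxyethyl chain. C2-C5 forms and O1-C3 forms, in the same step. C2-N6 drops to a single bond, and C3-C5 drops from a triple to a double bond. The new ring holds five atoms: C2, N6, O1, C3 and C5.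

Nothing else differs between the two reactions. The changed group sits right on C2, an atom that gets a new bond. O1 is two bonds away from C2, through N6.

Open questions, then. Does a change on C2 show up in the barrier at all? Does C2-C5 answer to it in a way that O1-C3 does not? Does the end point of the step move?

Barrier first. Unless something else is named, an energy here is an electronic energy at ωB97M-V/def2-TZVP on geometries from B3LYP-D3(BJ)/def2-SVP in the gas phase and a barrier is counted from the separated molecules. For this pair, from the ethyl member to the cyclopropyl member the barrier in electronic energy above the separated molecules at ωB97M-V/def2-TZVP//B3LYP-D3(BJ)/def2-SVP in the gas phase goes down by 1.1 kcal/mol, from 18.0 kcal/mol to 16.9 kcal/mol.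

Now the transition states, each on its own. Bond orders are Wiberg bond orders in the IAO basis, at B3LYP-D3(BJ)/def2-SVP. The group stands on C2. The next bond to ask about is C2-C5, then O1-C3. How long are they at each saddle point? One saddle point shows C2-C5 at 2.21 Å and O1-C3 at 2.07 Å at the transition state of the cyclopropyl member, the other C2-C5 at 2.21 Å and O1-C3 at 2.10 Å at the transition state of the ethyl member. Side by side, the two members are about the same in the C2-C5 distance, the share of its change in bond order that C2-C5 has made and the share of its change in bond order that O1-C3 has made, all at the transition state.

Within each member, how evenly do the two new bonds progress? For the cyclopropyl group, C2-C5 and O1-C3 are about equally far along at the transition state of the cyclopropyl member. Turning to ethyl, C2-C5 and O1-C3 are about equally far along at the transition state of the ethyl member.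

Where on the path does each saddle point stand? The transition state is early in both members.

And where does the step end? The reaction energy in electronic energy between the separate, relaxed molecules of the two sides at ωB97M-V/def2-TZVP//B3LYP-D3(BJ)/def2-SVP in the gas phase for the ethyl member, -47.2 kcal/mol, and that for the cyclopropyl member, -47.6 kcal/mol, are about the same.

One more view of the barrier: the barrier in electronic energy above the separated molecules at B3LYP-D3(BJ)/def2-SVP in the gas phase for the cyclopropyl member, 11.3 kcal/mol, is lower than that for the ethyl member, 12.7 kcal/mol.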